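The ring of atoms in which the bonds change holds five atoms at the saddle point of the step `C=C[C:2]#[N+:5][O-:1].O=C1C=CC(=O)[CH:7]=[C:4]1Br>>C=C[C:2]1=[N:5][O:1][C@@H:7]2C(=O)C=CC(=O)[C@:4]12Br`. Three of them come from `C=C[C:2]#[N+:5][O-:1]`, a nitrile oxide. In it C2 carries a vinyl group and is triple-bonded to N5, N5 bears a formal positive charge, and O1, bonded to N5, bears a formal negative charge. The other two come from `O=C1C=CC(=O)[C:4](Br)=[CH:7]1`. This partner is a bromoquinone: a six-membered ring with two carbonyl groups and two carbon-carbon double bonds. C4 and C7 are the atoms of the double bond that carries the bromine; C4 bears the bromine, C7 bears a hydrogen, and each is joined to a carbonyl carbon. The open ends of the nitrile oxide are C2 and O1. The two ends of the quinone double bond differ, so two orientations can be drawn: C2 on C4 with O1 on C7, or C2 on C7 with O1 on C4. The step at hand takes the orientation with C2 on C4, and the product is `C=C[C:2]1=[N:5][O:1][C@@H:7]2C(=O)C=CC(=O)[C@:4]12Br`. C2-C4 forms and O1-C7 forms, which closes a ring of C2, N5, O1, C7 and C4 on the edge of the quinone ring. C2-N5 drops to a double bond, and C4-C7 drops to a single bond. N5 and O1 carry no formal charge in the product. C4 now holds three carbons and the bromine, and C7 holds O1, two carbons and the hydrogen, so both are stereocentres as drawn. The vinyl group, the ring double bond without bromine and both carbonyl groups remain as drawn. What barrier does this ring closure carry?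

No structure was relaxed in a solvent: each number there rests on single points at the gas-phase geometries and is set against the gas phase; energies are electronic, at B3LYP-D3(BJ)/def2-SVP, the barrier counted from the complex of the two partners; 0.5 kcal/mol or less counts as about the same. The calculation gives this step a barrier of 17.0 kcal/mol in the gas phase. The conductor-like model leaves the barrier unchanged to the tenth of a kcal/mol in acetonitrile and leaves it unchanged to the tenth of a kcal/mol in toluene: both count as about the same as in the gas phase. C2 bears the vinyl group and C4 the bromine at every point of this step. SMD raises the barrier by 0.3 kcal/mol in acetonitrile and raises it by 0.7 kcal/mol in toluene: the first counts as about the same as in the gas phase. For toluene SMD leaves the barrier 0.7 kcal/mol above the conductor-like model's, the larger of the two gaps between the models. Charges are IAO charges. The labelled atoms are C2, N5 and O1 of the nitrile oxide and C4 and C7 of the quinone ring: at them C2-C4 and O1-C7 form, C2-N5 drops to a double bond and C4-C7 drops to a single bond. Signs aside, the labelled atoms bear 0.13 e less charge at the transition state than at the reactant end of the path. Of every 100 steps computed alike whose labelled atoms bear over 0.10 e less charge, signs aside, at the transition state, acetonitrile in the conductor-like model lowers the barrier in 30, leaves it about the same in 35 and raises it in 35: this step is one of the 35 with about the same barrier; in SMD acetonitrile leaves this step's barrier about the same.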